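How far along its path does the saddle point of this step lie, `O=c1o[cH:8][cH:9][cH:3][cH:7]1.c1ccc([CH:2]=[CH2:1])nc1>>O=C1O[C@H:8]2[CH:9]=[CH:3][C@@H:7]1[CH2:1][C@H:2]2c1ccccn1`, and where does that stand among steps of its kind?

The bonds to make are C7-C1 and C8-C2, and the drawn reaction breaks none outright. Each new bond joins a carbon of one molecule to a carbon of the other. The step drawn here, read from left to right, is a Diels-Alder reaction of a 2-pyrone with an alkene.

Take the two molecules one at a time. The pyrone `O=c1[cH:7][cH:3][cH:9][cH:8]o1` is a six-membered ring of five carbons and one oxygen. Reading round it from the ring oxygen, we meet C8, C9, C3, C7 and then the carbonyl carbon, which closes the ring back onto that oxygen. Each of the four labelled ring carbons carries one hydrogen. The two ends of this chain are the reacting atoms of the pyrone, and they differ in what stands beside them: C8 is bonded to the ring oxygen, and C7 to the carbonyl carbon of the ester group. The alkene `[CH2:1]=[CH:2]c1ccccn1` has two labelled carbons. C1 is a methylene end with two hydrogens and no other group. C2 carries one hydrogen and a pyridine ring, attached through the ring carbon next to the nitrogen.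

Now pair them up as the labels do. C7 is joined to C1 and C8 to C2, so the pyridine ring ends up on the carbon beside C8, and the methylene group stands beside C7. In the product `O=C1O[C@H:8]2[CH:9]=[CH:3][C@@H:7]1[CH2:1][C@H:2]2c1ccccn1`, a new six-membered carbon ring runs C7, C1, C2, C8, C9, C3. The ester group stays whole, as a bridge of carbonyl carbon and oxygen spanning from C7 to C8. Bonds inside the two molecules change as well. C1-C2 drops to a single bond. C7-C3 and C9-C8 each drop to a single bond, and C3-C9 rises to a double bond, the one carbon-carbon double bond of the product outside the pyridine ring. C7, C8 and C2 each carry a defined configuration as drawn.

How far a bond has come means the share that it has made of its change in Wiberg bond order between the path's two ends; energies are electronic, at B3LYP-D3(BJ)/def2-SVP, in the gas phase, counted from the complex of the two partners. 21.9 kcal/mol up to the saddle point, -16.2 kcal/mol from end to end of the path. At the saddle point C7-C1 measures 2.14 Å (bond order 0.43) and C8-C2 measures 2.23 Å (bond order 0.36). On the mean the two forming bonds have come 41% of their way at the saddle point; the 181 steps of its class computed alike show a median of 40%, eight of ten between 37% and 43%: this step lies inside that span. Up to a reaction energy of -14.4 kcal/mol, their median, these steps make up the more downhill half, with saddle points at a median of 40%; the other half at 41%: within a point of each other: in this class the two halves do not part; this step is of the more downhill half. Three classes, computed alike and ordered by their median reaction energies, each with that median and, behind it, the median of how far the bonds have come at its saddle points: an oxidation of a sulfide or thiophene at sulfur by a peracid, 80 steps: -41.9 kcal/mol, 26%; this step's class, 181 steps: -14.4 kcal/mol, 40%; a [1,5]-sigmatropic shift of a silyl group around a cyclopentadiene ring, 218 steps: +1.8 kcal/mol, 51%. On a next step of this step's class allow for 3 points to either side of the class's median: eight of ten or more of its steps lie within that. On the same geometries the more reliable ωB97M-V/def2-TZVP gives this step a reaction energy of -23.6 kcal/mol. At ωB97M-V/def2-TZVP the median reaction energy for this step's class would be about -21 kcal/mol in place of -14.4 kcal/mol. At ωB97M-V/def2-TZVP the median reaction energy for the oxidation of a sulfide or thiophene at sulfur by a peracid would be about -52 kcal/mol in place of -41.9 kcal/mol.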